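On seeing `C[C@H:7]1[CH:3]=[CH:2][CH2:9][S@@:4](=O)[O:6]1>>C/[CH:7]=[CH:3]/[CH:2]=[CH2:9].O=[S:4]=[O:6]`, the forecaster thought of a ring that should fall apart in a single motion. I read the drawing myself before going on. The ring has six atoms: C7, C3, C2, C9, S4 and O6. C7 carries the methyl group. S4 carries a second oxygen outside the ring. The ring double bond joins C2 and C3, and C9 is the methylene end. Which bonds must I watch? Two bonds break: C7-O6 and C9-S4. C7 parts from oxygen and keeps C3. C9 parts from sulfur and keeps C2. C2-C3 drops to a single bond. C3-C7 rises to a double bond. C9-C2 rises to a double bond as well. O6 stays on S4, and O6-S4 rises to a double bond. The four carbons end up as the diene, and the methyl group rides along on C7. I commit to that reading. The step drawn here, read from left to right, is a retro-hetero-Diels-Alder loss of sulfur dioxide from a sultine to a diene.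

Now I follow the forecaster, one thought at a time. The forecaster reasoned that the methyl group should stabilise the partial positive charge growing at C7 as the carbon-oxygen bond stretched. It argued that the leaving sulfinate end would carry the negative charge. The forecaster expected the short, polarised carbon-oxygen bond to have loosened a good way at the saddle point. The long carbon-sulfur bond should stay only modestly stretched from its normal length. The forecaster thought that a conjugated diene and a very stable small molecule should leave the reaction only mildly uphill or near thermoneutral. It concluded that the transition state should lie roughly midway along the path. The forecaster judged that a sultine should lose sulfur dioxide easily, and it reasoned from that to a figure for the barrier.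

I leave the forecast there and turn to the calculation. I have four things to check: the barrier, C9-S4, C7-O6 and the position of the saddle point. I take them one at a time.

What kind of path is it? The path has a single stage. The saddle point has a single imaginary frequency of 354i cm-1.

How high is that saddle point? I fix the scale before I answer. The level is ωB97M-V/def2-TZVP//B3LYP-D3(BJ)/def2-SVP in the gas phase and the energies are given in electronic energy, unless something else is named; a barrier is counted from the reactant at its lowest located minimum. The calculation gives a barrier of 22.6 kcal/mol in electronic energy above the reactant at its lowest located minimum at ωB97M-V/def2-TZVP//B3LYP-D3(BJ)/def2-SVP in the gas phase. The blind forecast of 29.0 kcal/mol for the barrier in electronic energy above the reactant at its lowest located minimum at ωB97M-V/def2-TZVP//B3LYP-D3(BJ)/def2-SVP in the gas phase was 6.4 kcal/mol too high.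

What about the far end of the step? There I note a reaction energy in electronic energy between the separate, relaxed molecules of the two sides at ωB97M-V/def2-TZVP//B3LYP-D3(BJ)/def2-SVP in the gas phase that comes to 9.0 kcal/mol.

Now the bonds, and I fix my terms for them: by bond order is meant the Wiberg bond order in the IAO basis, by charge the IAO charge, at B3LYP-D3(BJ)/def2-SVP. I look at C9-S4 now. The computed structures have C9-S4 measuring 1.85 Å at the reactant end of the path and C9-S4 measuring 2.25 Å at the transition state. The forecast of 2.45 Å for C9-S4 was 0.20 Å too long.

Now C7-O6. Along the path I read C7-O6 measuring 1.44 Å at the reactant end of the path and C7-O6 measuring 1.97 Å at the transition state. The forecast of 2.05 Å for C7-O6 was 0.08 Å too long, which counts as a hit.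

What do the bond orders say at the saddle point? The bond order of C9-S4 at the transition state, 0.42, and that of C7-O6, 0.39, are about the same. In the carbon chain I read a bond order of 1.36 for C9-C2 at the transition state, a bond order of 1.36 for C3-C7 and a bond order of 1.48 for C2-C3. At the sulfur end the saddle point has a bond order of 1.09 for O6-S4.

How is the motion shared in the imaginary mode? Of the stretching of the two breaking bonds in the imaginary mode, C9-S4 makes up 31%. From the other side, of the stretching of the two breaking bonds in the imaginary mode, C7-O6 makes up 69%.

One question remains: how far have the two breaking bonds come? C9-S4 has covered 53% of the way to its product bond order at the transition state. C7-O6 has covered 59% of the way to its product bond order. The two breaking bonds have made 56% of their change in bond order on average, with a synchronicity of 0.94 at the transition state. The blind forecast that the transition state would be central holds: the transition state is central.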